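Which bonds have to be made and which broken is read from the atom labels of `Fc1cccc([C:4]#[N+:3][O-:8])c1.C[C:6]#[C:2]CO>>C[c:6]1[o:8][n:3][c:4](-c2cccc(F)c2)[c:2]1CO`. The step drawn here, read from left to right, is a 1,3-dipolar cycloaddition of a nitrile oxide to an alkyne. The nitrile oxide `[O-:8][N+:3]#[C:4]c1cccc(F)c1` contains the chain of C4, N3 and O8, with a triple bond C4-N3, a single bond N3-O8, a formal positive charge on N3 and a formal negative charge on O8. C4 carries a phenyl ring, and the fluorine atom on that ring stands meta to C4. The alkyne `C[C:6]#[C:2]CO` has its triple bond between C6 and C2; C6 carries a methyl group and C2 a hydroxymethyl group. The product `C[c:6]1[o:8][n:3][c:4](-c2cccc(F)c2)[c:2]1CO` is an isoxazole, uncharged as drawn, with a five-membered ring of O8, N3, C4, C2 and C6. Two bonds form: the new bond C4-C2 joins the carbon of the nitrile oxide to the alkyne carbon with the hydroxymethyl group, and the new bond O8-C6 joins the oxygen to the alkyne carbon with the methyl group. No pair of atoms bonded on the left is parted on the right, and no connection is gone outright. C4-N3 and C2-C6, triple on the left, are drawn as double bonds of the ring on the right when its bonds are written out one by one. The fluorophenyl ring on C4 and the hydroxymethyl group on C2 stand on neighbouring ring atoms, and the methyl group on C6 stands beside the ring oxygen O8. N3 and O8 carry no substituent in the ring. Both levels are run on one set of geometries, from B3LYP-D3(BJ)/def2-SVP; by reaction energy is meant the difference between the separate, relaxed molecules of the two sides; the comparison is of electronic energies in the gas phase. The reaction energy of this step is -75.1 kcal/mol at B3LYP/def2-SVP, -83.3 kcal/mol at B3LYP-D3(BJ)/def2-SVP: the reaction energy shifts by -8.2 kcal/mol. In this class, with 231 steps counted, the median shift is -7.0 kcal/mol, with eight of ten between -8.5 kcal/mol and -5.4 kcal/mol; this step, one of those counted, lies inside that span. For a further step in this class, its reaction energy at B3LYP/def2-SVP less 7.0 kcal/mol stands for the one at B3LYP-D3(BJ)/def2-SVP, allowing 1.6 kcal/mol (how far the span above reaches from its median); the margin tells how well the one level can stand in for the other in this class, not how accurate either is. On this step: -75.1 kcal/mol less 7.0 kcal/mol gives -82.1 kcal/mol; the value computed at B3LYP-D3(BJ)/def2-SVP is -83.3 kcal/mol, 1.2 kcal/mol away, inside the margin.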